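In the reaction as drawn, `N#Cc1cccc(-c2ccc[c:4](-[c:2]3[n:5][o:7][c:6](=O)[o:1]3)c2)c1>>N#Cc1cccc(-c2ccc[c:4]([N:5]=[C:2]=[O:1])c2)c1.O=[C:6]=[O:7]`, the carbon C2 of the heterocycle carries an aryl group, and C4 is the ring carbon of that aryl group through which it is attached. Both ring neighbours of C4 carry hydrogen. A ring position meta to C4 carries a second benzene ring, and this outer ring has a cyano group meta to the link between the two rings. Within the heterocycle, C2 stands between N5 and O1. N5 is bonded to O7, O7 to C6, and C6 to O1, and C6 also carries a carbonyl oxygen that has no label. The heterocycle is a five-membered ring of two carbons, one nitrogen and two oxygens.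

The step drawn here, read from left to right, is a loss of carbon dioxide from a dioxazolone to an isocyanate (the Lossen type).

The reactant `N#Cc1cccc(-c2ccc[c:4](-[c:2]3[n:5][o:7][c:6](=O)[o:1]3)c2)c1` is the dioxazolone, and the two products are the isocyanate `N#Cc1cccc(-c2ccc[c:4]([N:5]=[C:2]=[O:1])c2)c1` and carbon dioxide `O=[C:6]=[O:7]`. One bond forms: C4-N5, the new bond that attaches the aryl group to nitrogen. Three bonds break. C4-C2 breaks, and the aryl group leaves C2. N5-O7 breaks, which opens the ring at nitrogen. C6-O1 breaks, which cuts the ring a second time, and the heterocycle falls into two fragments. Two bonds that are single in the ring are double in the products: C2-O1 rises to a double bond in the isocyanate, and O7-C6 rises to a double bond in carbon dioxide. The atoms divide cleanly between the two products. C4, N5, C2 and O1 form the chain of the isocyanate, with N5 between C4 and C2 and with O1 on C2. C6, O7 and the carbonyl oxygen form carbon dioxide, with C6 in the middle. No hydrogen changes its place. The cyano group and both benzene rings appear in the isocyanate as they are drawn in the reactant.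

How far a bond has come means the share that it has made of its change in Wiberg bond order between the path's two ends; energies are electronic, at B3LYP-D3(BJ)/def2-SVP, in the gas phase, counted from the minimum at the reactant end of the path.

42.3 kcal/mol up to the saddle point, -46.1 kcal/mol from end to end of the path.

The saddle point has C4-N5 at 2.15 Å (bond order 0.17), C4-C2 at 1.53 Å (bond order 0.85), N5-O7 at 1.93 Å (bond order 0.35) and C6-O1 at 2.14 Å (bond order 0.20).

At the saddle point the four forming and breaking bonds have come 45% of their way on the mean; its class, 65 steps computed alike, has a median of 45%, with eight of ten from 44% to 46%: this step lies at that median.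

These steps split at their median reaction energy, -46.0 kcal/mol: the more downhill half has its saddle points at a median of 45%, the other half at 46%: within a point of each other: in this class the two halves do not part; this step is of the more downhill half.

Three classes, computed alike and ordered by their median reaction energies, each with that median and, behind it, the median of how far the bonds have come at its saddle points: this step's own class, 65 steps: -46.0 kcal/mol, 45%; 90 steps of the kind a Wolff rearrangement: -23.2 kcal/mol, 40%; 34 steps of the kind a [2+2] cycloreversion of a beta-lactam to an alkene and an isocyanate: +13.8 kcal/mol, 66%.

Within one point of the median of this step's class: there lie eight of ten or more of its steps, and so much a next step of the class has to allow for. At the more reliable ωB97M-V/def2-TZVP the median reaction energy for the Wolff rearrangement would be about -33 kcal/mol in place of -23.2 kcal/mol.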